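`Cc1ccc(-n2ccccc2=O)[c:5]c1N(C[CH:8]=[CH2:7])C(=O)C1=CN(C)C(=O)N[C@H]1c1ccc(F)cc1`

How high a barrier stands between the radical carbon C5 and the terminal alkene carbon C7? The reaction as drawn is `Cc1ccc(-n2ccccc2=O)[c:5]c1N(C[CH:8]=[CH2:7])C(=O)C1=CN(C)C(=O)N[C@H]1c1ccc(F)cc1>>Cc1ccc(-n2ccccc2=O)[c:5]2c1N(C(=O)C1=CN(C)C(=O)N[C@H]1c1ccc(F)cc1)C[CH:8][CH2:7]2`.

What has to be known before any height means anything? The bonds, to begin with. On the left, C5 is an aromatic ring carbon with an open valence and no substituent. One neighbour of C5 carries the amide nitrogen; the other neighbour carries the nitrogen of a second six-membered ring with its carbonyl group. The amide nitrogen also holds the allyl group, whose methylene links it to C8, and C8 is double-bonded to C7. On the right, C7 is bonded to C5, and C8 carries the open valence. So one bond forms, C7-C5, and C7-C8 becomes single. Nothing drawn has to break.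

The drawing shows a closure of a six-membered ring by an aryl radical onto an allyl group.

How close do the two carbons come in the transition state? The calculation finds C7-C5 at 2.36 Å at the saddle, beside C7-C5 at 1.51 Å at the path's end.

What of the double bond, the other place where the drawing changes? The optimised structures have a C7-C8 length of 1.32 Å at the path's start, C7-C8 measuring 1.34 Å at the transition state and C7-C8 measuring 1.49 Å at the product end of the path.

Geometry alone says nothing about cost, and the opening question remains open. For the energies, barriers count from the starting minimum, as gas-phase electronic energy. The source of the structures and energies is OrbMol v2 (a neural network potential). The climb comes out as a 3.2 kcal/mol barrier. One initial conformer underlies the barrier.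

Where does the step finish? The step closes with a -41.8 kcal/mol reaction energy, between the two end minima. The potential was trained to match ωB97M-V/def2-TZVPD.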